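Begin at the reactant end of the path, where no bond has started to change and the molecule is an open chain. The step as drawn is `COc1ccc(/[N:1]=[CH:2]/[C:9](C)=[N+:6]=[N-:3])cc1>>COc1ccc(-[n:1]2[cH:2][c:9](C)[n:6][n:3]2)cc1`.

The step drawn here, read from left to right, is a ring closure of an alpha-diazoimine to a 1,2,3-triazole.

What is the reactant? Read along the chain from the left: a para-methoxyphenyl group, then N1, C2, C9, N6 and N3. N1 and C2 are joined by a double bond, and C2 and C9 by a single bond. C9, N6 and N3 make up the diazo group, with a double bond from C9 to N6 and another from N6 to N3. N6 carries a formal positive charge and N3 a formal negative charge.

What do the reacting atoms bear? N1 bears the para-methoxyphenyl group, whose methoxy group stands on the ring position opposite N1. C2 bears one hydrogen. C9 bears a methyl group. N6 and N3 bear no group at all, and N3 is the open end of the chain.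

Which atoms have to meet? The two ends of the chain are N1 and N3, and in the reactant no bond joins them. N1-N3 forms in this step. It is the one new bond, and it closes the chain on itself.

What does the product look like? The product is a triazole. Its ring has five members, three nitrogens and two carbons. Going round it, the sequence is N1, C2, C9, N6, N3 and back to N1.

What happens to the bonds already present? No atom leaves, and reactant and product are isomers. Written with localised double bonds, the ring shows a new arrangement. C2-C9 gains double-bond character, and N1-C2 and C9-N6 each drop to a single bond. N6-N3 remains in place as a ring bond between the same two nitrogens.

Where do the groups end up? Each stays on its atom: the para-methoxyphenyl group on N1, the hydrogen on C2 and the methyl group on C9. N6 and N3 remain the two ring atoms with no group.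

At B3LYP-D3(BJ)/def2-SVP in the gas phase: electronic energies, counted from the minimum at the reactant end of the path; a bond's progress is the share made of its change in Wiberg bond order between the path's two ends. This step's barrier is 6.6 kcal/mol and its reaction energy -21.7 kcal/mol. The saddle point in numbers: N1-N3 2.30 Å (bond order 0.29).

The 54 steps of its class, computed alike, have a median of 20% for how far the forming bond has come at the saddle point, and eight of ten lie between 16% and 23%; here it is 19%: this step lies inside that span. These steps split at their median reaction energy, -22.4 kcal/mol: the more downhill half has its saddle points at a median of 19%, the other half at 21%: in this class the bonds have come less far at the saddle points of the more downhill steps; this step is of the less downhill half. Beside two other classes computed alike, from the most downhill on, each with its median reaction energy and the median of how far the bonds have come at its saddle points: a 1,3-dipolar cycloaddition of an azide to an alkyne, 145 steps: -66.6 kcal/mol, 22%; this step's class, 54 steps: -22.4 kcal/mol, 20%; a [2+2] cycloreversion of a cyclobutanone to a ketene and an alkene, 32 steps: +22.7 kcal/mol, 52%.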